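`O=c1o[cH:6][cH:3][cH:2][c:8]1Cl.CS[C:9]#[CH:1]>>CS[C:9]1=[CH:1][C@:8]2(Cl)C(=O)O[C@H:6]1[CH:3]=[CH:2]2`

`O=c1o[cH:6][cH:3][cH:2][c:8]1F.CS[C:9]#[CH:1]>>CS[C:9]1=[CH:1][C@:8]2(F)C(=O)O[C@H:6]1[CH:3]=[CH:2]2`

The two reactions drawn here belong to one class: read from left to right, each is a Diels-Alder reaction of a 2-pyrone with an alkyne.

One atom separates the two drawings: the chloro member carries chlorine on C8 of the pyrone, and the fluoro member carries fluorine there. Everything else is the same in both. The pyrone is a six-membered ring holding one ring oxygen and a lactone carbonyl. C8 stands next to the carbonyl carbon, and the ring runs on from C8 through C2 and C3 to C6, which is bonded to the ring oxygen. The partner is a terminal alkyne: C1 bears a hydrogen, and C9 bears a sulfur with a methyl group on it. In both reactions two new bonds form, C8-C1 and C6-C9, and no bond breaks as drawn. C8-C2 drops to a single bond, C3-C6 drops to a single bond, C2-C3 rises to a double bond, and the C1-C9 triple bond drops to a double bond. The halogen sits directly on C8, one of the two pyrone atoms that gain a new bond. Each product is a bridged bicycle with a six-membered all-carbon ring. The lactone unit spans C8 and C6 as a bridge across that ring, and the sulfur group stays on C9.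

At 1.0 kcal/mol or less a gap counts as too close to call; the two barriers have one kind of zero: the separated molecules; every barrier below is an electronic energy in the gas phase; no structure is optimised anew for either level: the geometries are those of B3LYP-D3(BJ)/def2-SVP.

The chloro member comes to a barrier of 24.7 kcal/mol at B3LYP/def2-SVP, the fluoro member to one of 23.2 kcal/mol; the fluoro member's is the lower by 1.5 kcal/mol.

At B3LYP-D3(BJ)/def2-SVP, the chloro member has a barrier of 15.2 kcal/mol and the fluoro member one of 14.5 kcal/mol; the gap, 0.7 kcal/mol, is too close to call.

The chloro member's barrier moves by -9.5 kcal/mol from B3LYP/def2-SVP to B3LYP-D3(BJ)/def2-SVP, the fluoro member's by -8.7 kcal/mol: the gap (the fluoro member's barrier less the chloro member's) goes from -1.5 kcal/mol to -0.7 kcal/mol and so moves by 0.8 kcal/mol.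

Among 533 counted pairs that 315 reactions of the class form, the sizes of the moves have these medians: 9.3 kcal/mol for a barrier, 0.9 kcal/mol for a gap; for eight of ten gaps the move is 2.0 kcal/mol or less; 329 of the pairs have a gap that is called at B3LYP/def2-SVP: at B3LYP-D3(BJ)/def2-SVP the order is kept in 238 of these, turned round in 6 and too close to call in 85; the count holds this pair too.

Where a further pair of the class comes in, take the gap at B3LYP/def2-SVP as the estimate of the gap at B3LYP-D3(BJ)/def2-SVP, usually to within 2.0 kcal/mol; a barrier by itself moves by 9.3 kcal/mol in the median, at least twice as far as a gap (0.9 kcal/mol); none of these numbers says how accurate either level is.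

The gap of this pair moves by 0.8 kcal/mol, which lies within the 2.0 kcal/mol of eight in ten; and the order that is called at B3LYP/def2-SVP cannot be called at B3LYP-D3(BJ)/def2-SVP.

How often such an estimate holds was counted on some computed cases of the class; for further cases it may hold less often.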